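Question: for the ring contraction of `C[c:8]1o[cH:1][cH:3][c:6]1N` to `CC12OC1C=C2N`, how does the barrier move when the saddle point and its neighbouring minima are re-evaluated at other levels?

At the saddle point C8, C1 and the spectator oxygen form a ring of three atoms, and the bond that closes it is C8-C1, which also closes the larger ring of the reacting atoms C8, C6, C3 and C1. The labelled reaction is `C[c:8]1o[cH:1][cH:3][c:6]1N>>C[C:8]12O[CH:1]1[CH:3]=[C:6]2N`. In the reactant `C[c:8]1o[cH:1][cH:3][c:6]1N`, C8 carries the methyl group and C1 carries a hydrogen, and both are bonded to the ring oxygen. C6 carries the amino group and stands between C8 and C3. C8 and C1 are not bonded to each other at the start. In the product `C[C:8]12O[CH:1]1[CH:3]=[C:6]2N` the C8-C1 bond forms, so the oxygen, C8 and C1 now make up a small ring, and C8, C1, C3 and C6 make up a second ring that shares the new bond. Reading the two drawings side by side, C8-C6 drops to a single bond, C6-C3 rises to a double bond, and C1-C3 drops to a single bond. Four bonds change in the same step.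

The saddle point and the minima on both sides of it were optimised at B3LYP-D3(BJ)/def2-SVP; the other two levels are single points on those geometries. Two things are open. Which way does the barrier move on going to each of the other levels, and by how much? How high is it at each of them?

A convention comes before any energy: energies are given in electronic energy at B3LYP-D3(BJ)/def2-SVP in the gas phase, unless something else is named, and a barrier is counted from the minimum at the reactant end of the path.

The shifts come next, one level after the other. For the single points at the next level, set against B3LYP-D3(BJ)/def2-SVP, M06-2X/def2-TZVP//B3LYP-D3(BJ)/def2-SVP lowers the barrier, counted from the minimum at the reactant end of the path, by 4.9 kcal/mol, both in electronic energy in the gas phase. For the remaining level, set against B3LYP-D3(BJ)/def2-SVP, ωB97M-V/def2-TZVP//B3LYP-D3(BJ)/def2-SVP lowers the barrier, counted from the minimum at the reactant end of the path, by 4.2 kcal/mol, both in electronic energy in the gas phase.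

Now the heights themselves, in the same order of levels. The calculation gives a 100.7 kcal/mol barrier in electronic energy above the minimum at the reactant end of the path at B3LYP-D3(BJ)/def2-SVP in the gas phase. Next the calculation gives a 95.8 kcal/mol barrier in electronic energy above the minimum at the reactant end of the path at M06-2X/def2-TZVP//B3LYP-D3(BJ)/def2-SVP in the gas phase. To close the series, it gives a 96.6 kcal/mol barrier in electronic energy above the minimum at the reactant end of the path at ωB97M-V/def2-TZVP//B3LYP-D3(BJ)/def2-SVP in the gas phase.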